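`C[S@@:7](=O)[O:8][CH2:2][C:6](C(=O)C(F)(F)F)=[CH2:4]`

A ring of five reacting atoms at the saddle point, S7, O8, C2, C6 and C4, carries the bond changes of `C[S@@:7](=O)[O:8][CH2:2][C:6](C(=O)C(F)(F)F)=[CH2:4]>>C[S@:7](=O)([CH2:4][C:6](C(=O)C(F)(F)F)=[CH2:2])=[O:8]`. As drawn, from left to right, this step is a [2,3] rearrangement of an allyl sulfinate to an allyl sulfone. Reactant and product are open-chain isomers, and neither carries a formal charge as drawn. In the reactant, S7 is a stereocentre that bears a methyl group, a doubly bonded oxygen and the singly bonded O8. O8 is joined to C2, a methylene carbon with two hydrogens, and C2 is attached to C6. C6 carries a ketone carbonyl group, itself capped by a trifluoromethyl group, and a double bond to C4, a terminal methylene carbon. The carbon-oxygen bond C2-O8 breaks and the carbon-sulfur bond C4-S7 forms. C4-C6 drops to a single bond, while C6-C2 and O8-S7 each rise to a double bond. In the product, S7 bears two doubly bonded oxygens and the new link to C4, which is now a methylene carbon between sulfur and C6, and C2 has become the terminal methylene carbon. Both barriers count from the reactant at its lowest located minimum, at B3LYP-D3(BJ)/def2-SVP in the gas phase, with geometries and harmonic frequencies of that level; in this class one molecule passes through the saddle point. To the electronic barrier is added the change in zero-point energy, the energy that a molecule's vibrations keep even at absolute zero. With zero-point energy the barrier of this step reads 29.9 kcal/mol, in electronic energy 30.3 kcal/mol: they differ by the correction, -0.4 kcal/mol. Over 48 counted steps of the class: a median correction of -1.1 kcal/mol, -1.4 kcal/mol to -0.9 kcal/mol for four in five; this step's correction lies over that range. An estimate for a further step of the class: its electronic barrier with 1.1 kcal/mol taken off, give or take 0.3 kcal/mol; at least four counted steps in five bear that out. Checked on this step itself: 29.2 kcal/mol from the rule, 29.9 kcal/mol from the calculation, a distance of 0.7 kcal/mol, outside the margin. A basis as small as def2-SVP describes oxidised sulfur poorly. With the geometries unchanged, a better level, ωB97M-V/def2-TZVP, gives this step an electronic barrier of 26.1 kcal/mol.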